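Start with the ring of atoms in which the bonds change, and read it from the reaction as drawn: `C[C:2]#[N+:6][O-:3].C[C@@H](Br)[CH:4]=[O:1]>>C[C@@H](Br)[C@H:4]1[O:3][N:6]=[C:2](C)[O:1]1`. As drawn, from left to right, this step is a 1,3-dipolar cycloaddition of a nitrile oxide to a carbonyl group. At the saddle point that ring holds five atoms: C2, N6, O3, C4 and O1. What does each molecule bring? The nitrile oxide `C[C:2]#[N+:6][O-:3]` carries a methyl group on C2, which is triple-bonded to N6; N6 bears the formal plus charge and O3 the formal minus charge. The aldehyde `C[C@@H](Br)[CH:4]=[O:1]` has its carbonyl group at C4 and O1, and C4 bears a hydrogen and a carbon with bromine and methyl on it. Which bonds change? C2-O1 forms and O3-C4 forms, while O1-C4 drops to a single bond. C2-N6, drawn triple on the left, is drawn double on the right. The product `C[C:2]1=[N:6][O:3][C@H:4]([C@@H](C)Br)[O:1]1` has a new five-membered ring without formal charges, in which C2 now bears O1 and C4 bears O3. In this class two molecules meet at the saddle point; level, geometries and harmonic frequencies: B3LYP-D3(BJ)/def2-SVP, gas phase; both barriers count from the separated molecules. No vibration is ever at rest; what all of them keep at absolute zero is the zero-point energy, and its change enters the barrier. +1.1 kcal/mol: that is the correction of this step, whose barrier is 8.8 kcal/mol in electronic energy and 9.9 kcal/mol with zero-point energy. In the 69 steps counted for this class the median correction is +1.0 kcal/mol, four in five from +0.7 kcal/mol to +1.7 kcal/mol; this step's correction lies inside that range. A margin of 0.7 kcal/mol around the electronic barrier plus 1.0 kcal/mol took in at least four in five of these steps: keep it for a further step. Tried on this step: 8.8 kcal/mol and 1.0 kcal/mol add up to 9.8 kcal/mol; the calculation gives 9.9 kcal/mol: 0.1 kcal/mol off, inside the margin.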